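`CC(C)(C)[N+:2](=[CH2:3])[O-:1].CS[C:6]#[CH:8]`

C3-C6 and O1-C8 are the two new bonds to make, and no bond has to be broken outright, in the reaction `CC(C)(C)[N+:2](=[CH2:3])[O-:1].CS[C:6]#[CH:8]>>CS[C:6]1=[CH:8][O:1][N:2](C(C)(C)C)[CH2:3]1`. As drawn, from left to right, this step is a 1,3-dipolar cycloaddition of a nitrone to an alkyne.

The nitrone on the left has three reacting atoms in a row: O1, N2 and C3. O1 is an oxygen held by a single bond to N2, and it carries a formal negative charge. N2 carries the formal positive charge, and besides O1 and C3 it bears a tert-butyl group. C3 is a methylene end, a carbon with two hydrogens, joined to N2 by a double bond.

The alkyne on the right of the plus sign has two reacting atoms, C6 and C8, joined by a triple bond. C8 is the terminal carbon and carries one hydrogen. C6 carries a sulfur, and that sulfur carries a methyl group. The two ends of the alkyne therefore differ: one bears a hydrogen, the other a sulfur substituent.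

The labels say which end goes where. The methylene end C3 joins C6, the carbon with the sulfur, and O1 joins C8, the carbon with the hydrogen. Two further bonds change. C3-N2 drops to a single bond. C6-C8 is a triple bond on the left and a double bond on the right. N2-O1 is drawn as a single bond on both sides, and the formal charges on N2 and O1 are gone on the right.

The two molecules on the left become one on the right, and no atom is lost. What is new in it is a ring through O1, N2, C3, C6 and C8, with a double bond between C6 and C8. C6 keeps the sulfur, C8 its hydrogen, and N2 its tert-butyl group, now as a neutral ring nitrogen.

B3LYP-D3(BJ)/def2-SVP for energies, geometries and harmonic frequencies alike, ideal gases at 298.15 K and 1 atm each; in this class two molecules meet at the saddle point, and barriers count from the separated molecules. Added here are the changes in zero-point energy and thermal enthalpy and the entropy term, which is minus the temperature times the change in entropy. This reaction's barrier: 5.4 kcal/mol in electronic energy, 19.0 kcal/mol in free energy; the correction is +13.6 kcal/mol. By itself the entropy term is +12.8 kcal/mol: two molecules that moved freely are one unit at the saddle point, and that motion is now vibration. Four in five of 201 counted reactions of the class show a correction from +12.0 kcal/mol to +14.2 kcal/mol, median +13.1 kcal/mol; here it lies inside that range. Among these reactions a correction of +13.1 kcal/mol brought the electronic barrier to the one in free energy, within a margin of 1.1 kcal/mol, in at least four cases in five. 5.4 kcal/mol plus 13.1 kcal/mol makes 18.5 kcal/mol; computed: 19.0 kcal/mol; the gap, 0.5 kcal/mol, lies inside the margin.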